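`CC[C:9](C)=[C:4]=O.CCC[CH:2]=[O:3]`

The bonds to find are C9-C2 and C4-O3, and here is the reaction that holds them: `CC[C:9](C)=[C:4]=O.CCC[CH:2]=[O:3]>>CCC[C@@H:2]1[C@:9](C)(CC)[C:4](=O)[O:3]1`. The step drawn here, read from left to right, is a [2+2] cycloaddition of a ketene with a carbonyl compound to a beta-lactone.

Let us go through it atom by atom, and I want you to keep your finger on the labels. What do you have on the left? You have two molecules. The ketene `CC[C:9](C)=[C:4]=O` has a chain of C9, C4 and an oxygen, with a double bond from C9 to C4 and a second double bond from C4 to that oxygen. The aldehyde `CCC[CH:2]=[O:3]` has one carbonyl group, C2 double-bonded to O3.

What has to be made? C9-C2 forms, a new bond between the ketene carbon that bears the two alkyl groups and the carbonyl carbon of the aldehyde. C4-O3 forms, a new bond between the ketene carbon that carries the oxygen and the aldehyde oxygen. What has to go? Nothing is broken outright. C9-C4 drops to a single bond, and C2-O3 drops to a single bond. Each of the four labelled atoms keeps the neighbours it had and gains one.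

What sits at these atoms? C9 bears a methyl group and an ethyl group, and no hydrogen. C4 bears C9 and its own oxygen and nothing else. C2 bears a hydrogen and a propyl chain. O3 is bonded to C2 alone. Beyond them, the alkyl chains hold saturated carbon and hydrogen and nothing else.

Now the right-hand side. The product `CCC[C@H:2]1[O:3][C:4](=O)[C@@:9]1(C)CC` carries a ring of four members. Walk round it: C2 is bonded to C9, C9 to C4, C4 to O3, and O3 back to C2. C4 still carries its own oxygen by a double bond, outside the ring. And the substituents? C9 now has four carbon neighbours: the methyl group, the ethyl group, C2 and C4. C2 has the propyl chain, its hydrogen, C9 and O3. Both C2 and C9 are stereocentres in the product as drawn.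

Counted from the complex of the two partners, the energies are electronic, at B3LYP-D3(BJ)/def2-SVP in the gas phase; how far a bond has come is measured by the share made of its change in Wiberg bond order from end to end of the path. The barrier comes to 27.8 kcal/mol, the reaction energy to -27.4 kcal/mol. The saddle point in numbers: C9-C2 2.39 Å (bond order 0.27) and C4-O3 1.78 Å (bond order 0.42). There the two forming bonds have come 34% of their way on the mean; in its class, 342 steps computed alike, the median is 34% and eight of ten lie between 29% and 41%: this step lies inside that span. Of these steps the half with a reaction energy of -30.7 kcal/mol or under has its saddle points at a median of 32%, the other half at 36%: 4 points apart, the more downhill half the less far along, but step by step the tie is weak (a correlation of +0.33 between reaction energy and progress; under +0.50): in this class the two halves do not part clearly; this step is of the less downhill half. Beside two other classes computed alike, from the most downhill on, each with its median reaction energy and the median of how far the bonds have come at its saddle points: a Curtius rearrangement, 165 steps: -47.7 kcal/mol, 35%; this step's class, 342 steps: -30.7 kcal/mol, 34%; a 1,5-electrocyclisation of a vinyldiazo compound to a 3H-pyrazole, 58 steps: -2.4 kcal/mol, 41%. Within 7 points of the median of this step's class: there lie eight of ten or more of its steps, and so much a next step of the class has to allow for. At the more reliable ωB97M-V/def2-TZVP the median reaction energy for the Curtius rearrangement would be about -56 kcal/mol in place of -47.7 kcal/mol. At ωB97M-V/def2-TZVP the median reaction energy for the 1,5-electrocyclisation of a vinyldiazo compound to a 3H-pyrazole would be about -9 kcal/mol in place of -2.4 kcal/mol.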